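Question: which bonds change between the labelled atoms when a chlorinated ketene meets an aldehyde that carries a silyl chain, and how high is the barrier of the step?

In the structures as drawn, `O=[C:3]=[CH:7]Cl.C[Si](C)(C)CC[CH:2]=[O:1]>>C[Si](C)(C)CC[C@H:2]1[C@H:7](Cl)[C:3](=O)[O:1]1`, C7 bears a chlorine atom and a hydrogen atom, and its double-bonded neighbour C3 bears the terminal oxygen of the ketene. As drawn, from left to right, this step is a [2+2] cycloaddition of a ketene with a carbonyl compound to a beta-lactone.

The ketene `O=[C:3]=[CH:7]Cl` holds two cumulated double bonds, one from C3 to its oxygen and one from C3 to C7. The partner `C[Si](C)(C)CC[CH:2]=[O:1]` is an aldehyde: C2 bears a hydrogen atom, is double-bonded to O1 and is joined to a methylene group, and a second methylene group links that one to the silicon of the trimethylsilyl group.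

Two bonds form: C7-C2 joins the two carbon atoms, and C3-O1 joins the ketene carbon to the aldehyde oxygen. The C7-C3 bond drops to a single bond, and the C2-O1 bond drops to a single bond. No bond breaks as drawn, and the double bond from C3 to its own oxygen stays in place, as do the chlorine on C7 and the silyl chain on C2.

The product `C[Si](C)(C)CC[C@H:2]1[C@H:7](Cl)[C:3](=O)[O:1]1` has a new four-membered ring of O1, C2, C7 and C3. C3 now bears O1 beside C7 and its carbonyl oxygen, C7 bears C2 beside its chlorine and hydrogen, and C2 bears C7 and singly bonded O1 beside its hydrogen and chain. C2 and C7 are now stereocentres, each with four different substituents.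

In this class two molecules meet at the saddle point; level, geometries and harmonic frequencies: B3LYP-D3(BJ)/def2-SVP, gas phase; both barriers count from the separated molecules. Vibrations keep half a quantum each even at absolute zero: the zero-point energy; its change on the way to the saddle point goes into the barrier. The barrier goes from 11.9 kcal/mol in electronic energy to 13.6 kcal/mol with zero-point energy: by +1.7 kcal/mol. Four in five of 380 counted reactions of the class show a correction from +1.2 kcal/mol to +1.9 kcal/mol, median +1.6 kcal/mol. What to try on a further reaction of the class: add 1.6 kcal/mol, allow a margin of 0.4 kcal/mol; at least four cases in five stayed inside that. Here: 13.5 kcal/mol by the sum, 13.6 kcal/mol by the calculation: 0.1 kcal/mol apart, inside the margin.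

How often such an estimate holds was counted on some computed cases of the class; for further cases it may hold less often.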